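`CCC/[N:4]=[CH:6]/[CH:5]=[CH:8]\[O:1][C:9](C)=O`

You start with the bonds to be made and broken, N4-C9 and O1-C9, in the step as drawn: `CCC/[N:4]=[CH:6]/[CH:5]=[CH:8]\[O:1][C:9](C)=O>>CCC[N:4](/[CH:6]=[CH:5]\[CH:8]=[O:1])[C:9](C)=O`. As drawn, from left to right, this step is a 1,5-shift of an acyl group from oxygen to nitrogen. What do you have on the left? You have an open chain, with an imine at one end, around N4 and C6, and an enol acetate at the other, around C8 and O1. What do you have on the right? You have another open chain, with an amide at one end, around N4 and C9, and an aldehyde at the other, around C8 and O1. Which bond is new on the product side? N4-C9 forms, and it joins the acetyl carbon to the nitrogen of the former imine. Which bond is gone? O1-C9 breaks, and O1 stays on the chain, bonded to C8. What happens along the chain between N4 and O1? N4-C6 drops to a single bond, C6-C5 rises to a double bond, C5-C8 drops to a single bond, and C8-O1 rises to a double bond. What sits at the reacting atoms? N4 carries a propyl group. C9 carries a methyl group and a carbonyl oxygen. C6, C5 and C8 each carry one hydrogen. A reaction energy here is the product side's energy less the reactant side's, taken between the reactant and the product, each at its lowest located minimum; in this class one molecule becomes another; geometries, harmonic frequencies and energies are all computed at B3LYP-D3(BJ)/def2-SVP in the gas phase. This step's reaction energy is -9.0 kcal/mol in electronic energy and -7.7 kcal/mol with zero-point energy: a correction of +1.3 kcal/mol. Every vibration keeps some energy even at absolute zero, its zero-point energy; as many molecules leave as entered, and what changes is how stiff the vibrations are. Class aside, over 14,077 computed steps in which one molecule becomes another, none larger than 26 non-hydrogen atoms, the correction has a median of 0.0 kcal/mol, and four in five lie between -0.9 kcal/mol and +1.8 kcal/mol; for any such step of a class not counted here the electronic reaction energy stands as the estimate; margin 1.8 kcal/mol. In this class by itself 156 steps are counted: a median correction of +0.8 kcal/mol, with four in five from +0.3 kcal/mol to +1.3 kcal/mol; the step told here stands at the upper end of that range. For a further step of the class: add 0.8 kcal/mol to its electronic reaction energy to obtain the one with zero-point energy; margin 0.5 kcal/mol (how far that range reaches from its median); a margin here is on the correction alone, not on the reaction energy's own accuracy. On this step the coarser rule adds nothing: -9.0 kcal/mol against -7.7 kcal/mol computed, 1.3 kcal/mol apart, inside the coarser rule's margin of 1.8 kcal/mol. Worked with the class's median, -9.0 kcal/mol plus 0.8 kcal/mol comes to -8.2 kcal/mol, 0.5 kcal/mol from the computed -7.7 kcal/mol, inside the class's margin of 0.5 kcal/mol; on this step the class's rule is the closer of the two.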